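Which bonds change in `C1COC([CH2:6][OH:3])O1.C1CC1[N:4]=[CH2:5]>>C1COC([CH:6]=[O:3])O1.C1CC1[NH:4][CH3:5]`, and on which atoms do they sit?

As drawn, from left to right, this step is an uncatalysed transfer of two hydrogens from an alcohol to an imine.

Two bonds have to be made, H6-C5 and H3-N4, and two have to be broken, H6-C6 and O3-H3. H6 passes from C6 to C5, and H3 passes from O3 to N4. The alcohol `[OH:3][CH2:6]C1OCCO1` carries its hydroxyl group on C6, which also holds H6 and a further hydrogen and is bonded to a ring carbon. That ring has five members, three carbons and two oxygens, and the ring carbon joined to C6 stands between the two oxygens and bears one hydrogen. The imine `[CH2:5]=[N:4]C1CC1` has a methylene end, C5, doubly bonded to N4, and N4 bears a cyclopropyl group. C6-O3 rises to a double bond, and the aldehyde `[O:3]=[CH:6]C1OCCO1` results, with one hydrogen on C6. C5-N4 drops to a single bond, and the amine `[CH3:5][NH:4]C1CC1` results: N4 bears the former H3 and the cyclopropyl group, and C5 is a methyl carbon.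

As its zero a barrier has the separated molecules; the level is B3LYP-D3(BJ)/def2-SVP throughout, and the kind of energy is electronic; nothing was optimised in a solvent model: the gas-phase geometries are kept, and the energy in such a model is computed on them as they are.

From the gas phase to a conductor-like polarizable continuum model of acetonitrile this step's barrier goes from 18.8 kcal/mol to 20.4 kcal/mol, a shift of +1.6 kcal/mol with the change of medium.

Looking at all 167 counted steps of this class, a median shift of +1.3 kcal/mol is found, and a span of +0.6 kcal/mol to +1.9 kcal/mol for eight of ten; this step belongs to those counted and lies within that span.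

When a further step of the class is taken up, to get the barrier in the conductor-like model of acetonitrile, add 1.3 kcal/mol to the one in the gas phase; the margin that goes with the estimate is 0.7 kcal/mol, the farthest that the span runs from its median; that margin is on the change of medium alone; with 0.7 kcal/mol of margin on 1.3 kcal/mol, eight cases of ten share the sign of the shift, while its size runs from +0.6 kcal/mol to +1.9 kcal/mol.

On the present step 18.8 kcal/mol plus 1.3 kcal/mol comes out at 20.1 kcal/mol, and the calculation in the conductor-like model of acetonitrile has 20.4 kcal/mol, and that leaves 0.3 kcal/mol, inside the margin; the barrier in the gas phase, left as it is, lies 1.6 kcal/mol from the value computed in the conductor-like model of acetonitrile. This step's gas-phase barrier is better taken from ωB97M-V/def2-TZVP, which on the same geometries gives 29.7 kcal/mol.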